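Start with what stands at the reacting atoms of `[H]/[N:6]=[C:8](/[C:5](N)=[N:3]/N)[NH:9]O>>N[N:3]([C:5](N)=[C:8]=[NH:6])[NH:9]O`: an amino group on N3, a second amino group on C5, and a hydroxyl group on N9. What changes in this step is this: a nitrogen-nitrogen bond forms, a carbon-nitrogen bond breaks, a carbon-carbon single bond becomes a double bond and a carbon-nitrogen double bond becomes a single bond; the class of this step holds steps that start from one molecule, taken from a public data set and computed anew, that share one pattern of such changes with it. In the steps of one class the same bonds change and the same ones share an atom; the members have at most 9 non-hydrogen atoms.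

The reactant is an open-chain molecule with no ring, built on the two joined carbons C5 and C8. C8 has three neighbours: C5, the nitrogen N6, to which it is double-bonded and which carries one hydrogen, and the nitrogen N9, to which it is single-bonded. N9 carries one hydrogen besides its hydroxyl group. C5 is double-bonded to N3. N9 and N3 stand at the two ends of the four-atom stretch N9, C8, C5, N3. In this step the N9-C8 bond breaks and the new N9-N3 bond forms, joining the two ends of that stretch. C8-C5 rises to a double bond, and C5-N3 drops to a single bond. What is new in the product is a nitrogen-nitrogen link: N3 now bears three neighbours by single bonds, namely its amino group, C5 and N9. C8 now has two neighbours, C5 and N6, each held by a double bond.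

On geometries from B3LYP-D3(BJ)/def2-SVP throughout: electronic energies in the gas phase, with barriers from the minimum at the reactant end of the path. This step's barrier reads 91.1 kcal/mol at B3LYP/def2-SVP and 91.0 kcal/mol at B3LYP-D3(BJ)/def2-SVP, a move by -0.1 kcal/mol. The class's own record, 67 steps computed alike: a median move of -0.4 kcal/mol, eight of ten from -1.0 kcal/mol to 0.0 kcal/mol: this step lies inside that span. The class's median move is small, -0.4 kcal/mol, so it is the allowance that counts; for a next step of this class computed alike, add the class's median to its barrier at B3LYP/def2-SVP and allow 0.6 kcal/mol either way for the barrier at B3LYP-D3(BJ)/def2-SVP: eight of ten or more of the counted steps lay inside. This step's own barriers, 91.1 kcal/mol at B3LYP/def2-SVP and 91.0 kcal/mol at B3LYP-D3(BJ)/def2-SVP, differ by 0.1 kcal/mol; the sum with the median, 90.7 kcal/mol, is 0.3 kcal/mol off, within the allowance; for this one step adding the median widens the miss. This step is itself among the 67 steps counted.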